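`Cl[C:3]1=[CH:6][CH:9]=[CH:4]C1.O=C[C:2](Br)=[CH2:7]`

On the diene side of this series a single group changes, and it stands directly on a reacting atom. Each diene is a cyclopentadiene whose terminus C3 carries the varied group, while the other terminus, C4, carries hydrogen: the chloro member `Cl[C:3]1=[CH:6][CH:9]=[CH:4]C1`, the methyl member `C[C:3]1=[CH:6][CH:9]=[CH:4]C1`, the methoxy member `CO[C:3]1=[CH:6][CH:9]=[CH:4]C1` and the ethyl member `CC[C:3]1=[CH:6][CH:9]=[CH:4]C1`. The ring is closed by a methylene carbon that joins C3 to C4. The partner is the same in all four, the enal `[CH2:7]=[C:2](Br)C=O`, and its two alkene carbons are unlike: C2 bears the bromine atom and the aldehyde group, whereas C7 is a bare methylene end.

The pairing of the atoms is shared by all members. Two bonds form, C3-C7 and C4-C2. The carbon with the varied group thereby joins the bare methylene end, and the unsubstituted terminus joins the carbon with the bromine and the aldehyde. In the same step C6-C9 rises to a double bond, C3-C6 drops to a single bond, C9-C4 drops to a single bond and C7-C2 drops to a single bond. At the transition state the reacting atoms form a ring of six atoms: C3, C6, C9, C4, C2 and C7. For the chloro member the full change is written `Cl[C:3]1=[CH:6][CH:9]=[CH:4]C1.O=C[C:2](Br)=[CH2:7]>>O=C[C@@:2]1(Br)[C@H:4]2C[C@:3](Cl)([CH:6]=[CH:9]2)[CH2:7]1`. Every product contains a new six-membered ring, the former ring methylene now links C3 and C4 as a one-carbon bridge, and C3 has become a bridgehead that bears the varied group.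

As drawn, the four groups fall into three kinds. Methyl and ethyl are attached to C3 through carbon, and the ethyl group is the methyl group extended by one methylene. Methoxy is attached through oxygen. Chloro places a halogen atom directly on C3.

The forecaster reasoned that the ranking would depend on the electron richness of the diene and on what the group does at the bond forming to C3. The forecaster reasoned that the enal would be strongly electron-poor and that the barrier should fall as the diene became more electron-rich. The forecaster judged that methoxy would be the best donor of the four, so that member should have the lowest barrier. The forecaster thought that methyl and ethyl would be mild donors of like effect; it expected ethyl to sit above methyl because the larger group would cost a little more at the new quaternary centre. The forecaster reasoned that the chloro group would withdraw more electron density than it gave back, which should weaken the match with the enal and give that member the highest barrier.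

Now the barriers. Barriers are counted from the separated molecules; unless something else is named they are given in electronic energy, in the gas phase, at ωB97M-V/def2-TZVP//B3LYP-D3(BJ)/def2-SVP. The blind forecast that the barriers would rise in the order the methoxy member, the methyl member, the ethyl member and the chloro member does not hold: in rising order of the barrier in electronic energy above the separated molecules at ωB97M-V/def2-TZVP//B3LYP-D3(BJ)/def2-SVP in the gas phase: the ethyl member, 10.4 kcal/mol, and the methyl member, 10.5 kcal/mol, about the same; the chloro member, 11.7 kcal/mol, and the methoxy member, 12.3 kcal/mol, about the same. Across the four members the calculation yields a range of 1.9 kcal/mol between the lowest and the highest value of the barrier in electronic energy above the separated molecules at ωB97M-V/def2-TZVP//B3LYP-D3(BJ)/def2-SVP in the gas phase in the series. A second evaluation of the same barriers gives a range of 2.2 kcal/mol between the lowest and the highest value of the barrier in electronic energy above the separated molecules at B3LYP-D3(BJ)/def2-SVP in the gas phase in the series. In that second evaluation the two members with carbon on C3 have a barrier for the methyl member of 3.9 kcal/mol in electronic energy above the separated molecules at B3LYP-D3(BJ)/def2-SVP in the gas phase and a barrier for the ethyl member of 3.8 kcal/mol in electronic energy above the separated molecules at B3LYP-D3(BJ)/def2-SVP in the gas phase. The two remaining members have a barrier for the chloro member of 4.8 kcal/mol in electronic energy above the separated molecules at B3LYP-D3(BJ)/def2-SVP in the gas phase and a barrier for the methoxy member of 6.0 kcal/mol in electronic energy above the separated molecules at B3LYP-D3(BJ)/def2-SVP in the gas phase.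

The first quantity to set beside these barriers is the reaction energy. In rising order of the reaction energy in electronic energy between the separate, relaxed molecules of the two sides at ωB97M-V/def2-TZVP//B3LYP-D3(BJ)/def2-SVP in the gas phase: the chloro member, -32.7 kcal/mol, and the ethyl member, -31.9 kcal/mol, and the methyl member, -31.8 kcal/mol, about the same; the methoxy member, -28.4 kcal/mol.

And how far have the new bonds come at the transition state? The bond orders are of Wiberg's kind, in the IAO basis, at B3LYP-D3(BJ)/def2-SVP. The transition state is early in all four members. C3-C7 has made 49% of its change in bond order at the transition state of the chloro member, and C4-C2 has made 20% of its change in bond order. C3-C7 has made 50% of its change in bond order at the transition state of the methyl member, and C4-C2 has made 20% of its change in bond order. C3-C7 has made 50% of its change in bond order at the transition state of the ethyl member, and C4-C2 has made 20% of its change in bond order. C3-C7 has made 51% of its change in bond order at the transition state of the methoxy member, and C4-C2 has made 24% of its change in bond order.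

A further quantity is how evenly the two bonds change. In rising order of the synchronicity at the transition state: the ethyl member, 0.56, and the methyl member, 0.57, and the chloro member, 0.59, about the same; the methoxy member, 0.65. For the average over both bonds, the two forming bonds have made 37% of their change in bond order on average at the transition state of the methoxy member, and the two forming bonds have made 35% of their change in bond order on average at the transition state of the methyl member.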